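You start where the forecaster started: it saw the structures, the bonds that change, the level, the medium and the question, and it saw no number of the calculation. Here is the step as drawn: `CC[S+:3]([CH2:6][CH3:1])[CH-:4]c1ccc(C#N)cc1>>[CH2:1]=[CH2:6].CC[S:3][CH2:4]c1ccc(C#N)cc1`. As drawn, from left to right, this step is an alpha',beta elimination of a free sulfonium ylide over five centres, the ylide carbon taking the beta hydrogen, giving an alkene and a sulfide.

Read the drawing with me. C4 carries the formal negative charge and sits on S3, which carries the formal positive charge. C4 also bears a ring with a cyano group in the para position. One ethyl group on S3 runs through C6 to C1, and C1 carries H1. H1-C4 forms, H1-C1 breaks, C6-S3 breaks, and C1-C6 rises to a double bond.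

What would you guess from that alone? The forecaster reasoned that C4 would act as an internal base toward H1. It reasoned that the cyano-bearing ring would spread the negative charge and make C4 a weaker base, and that this would push the barrier up. The forecaster argued that neutralising the charges should make the step strongly downhill, and that this would pull the transition state toward the reactant side. It reasoned that a plain ethyl group would offer an unactivated hydrogen. The forecaster concluded that the barrier should come from a balance of the poor base against the downhill drive. It expected C6-S3 to be stretched past a normal single bond and still unbroken, and it expected H1-C4 to be partly made. It concluded that the transition state would lie in the central region.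

Now to the calculation. How high is the barrier? Unless something else is named, barriers are counted from the reactant at its lowest located minimum and given in electronic energy, in the gas phase, at ωB97M-V/def2-TZVP//B3LYP-D3(BJ)/def2-SVP. On the geometries optimised at B3LYP-D3(BJ)/def2-SVP, the saddle point's and those of the minima on both sides, the barrier in electronic energy above the reactant at its lowest located minimum in the gas phase comes to 15.8 kcal/mol at B3LYP-D3(BJ)/def2-SVP, 20.9 kcal/mol at M06-2X/6-31G(d), 21.9 kcal/mol at PBE0-D3(BJ)/def2-TZVP, 24.9 kcal/mol at ωB97X-D/def2-TZVP and 25.4 kcal/mol at ωB97M-V/def2-TZVP. The blind forecast of 26.0 kcal/mol for the barrier in electronic energy above the reactant at its lowest located minimum at ωB97M-V/def2-TZVP//B3LYP-D3(BJ)/def2-SVP in the gas phase lies 0.6 kcal/mol over the calculated value and counts as a hit.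

And the step as a whole? Across it you find a reaction energy of -16.1 kcal/mol in electronic energy between the separate, relaxed molecules of the two sides at ωB97M-V/def2-TZVP//B3LYP-D3(BJ)/def2-SVP in the gas phase.

Does a continuum medium matter? At B3LYP-D3(BJ)/def2-SVP, in electronic energy, the SMD (solvation model based on density) continuum model of toluene in place of the gas phase raises the barrier, counted from the reactant at its lowest located minimum, by 2.1 kcal/mol. At B3LYP-D3(BJ)/def2-SVP, in electronic energy, the SMD (solvation model based on density) continuum model of acetonitrile in place of the gas phase raises the barrier, counted from the reactant at its lowest located minimum, by 4.2 kcal/mol.

What does the saddle point look like? The calculation locates it with a single imaginary frequency of 632i cm-1, and the path has a single stage. In that mode, H1-C4 makes up 65% of the stretching of the three forming and breaking bonds in the imaginary mode, and C6-S3 makes up 2% of the stretching of the three forming and breaking bonds in the imaginary mode.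

Take the bond to sulfur. The path opens with a C6-S3 distance of 1.87 Å at the reactant end of the path. The transition state then has a C6-S3 distance of 2.48 Å at the transition state. The forecast of 2.30 Å for C6-S3 is 0.18 Å shorter than the calculated value.

Now the hydrogen. You begin with an H1-C1 distance of 1.10 Å at the reactant end of the path, and the optimised structure of the transition state has an H1-C1 distance of 1.26 Å at the transition state. The new bond comes in with an H1-C4 distance of 1.59 Å. The forecast of 1.40 Å for H1-C4 is 0.19 Å shorter than the calculated value. The path closes with an H1-C4 distance of 1.10 Å at the product end of the path.

Next come charges and bond orders. Bond orders are Wiberg bond orders in the IAO basis and charges are IAO charges, at B3LYP-D3(BJ)/def2-SVP. On sulfur you read a charge of 0.72 e on S3 at the reactant end of the path, and then a charge of 0.36 e on S3 at the transition state. The ylide carbon starts with a charge of -0.57 e on C4 at the reactant end of the path and moves to a charge of -0.40 e on C4 at the transition state.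

At the saddle point the computed values are C6-S3 with a bond order of 0.36, H1-C1 with a bond order of 0.62 and H1-C4 with a bond order of 0.30. Beside them stands C1-C6 with a bond order of 1.33.

How far has each bond come? C6-S3 has covered 58% of the way to its product bond order, H1-C1 has covered 35% of the way to its product bond order and H1-C4 has covered 32% of the way to its product bond order. The three forming and breaking bonds have made 42% of their change in bond order on average, and the step has a synchronicity of 0.80 at the transition state. The blind forecast that the transition state would be central holds: this is a central transition state.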